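How do I read the step `C[N+:4](C)([O-:3])[CH2:2]/[CH:6]=[CH:1]/c1cccnc1>>C[N:4](C)[O:3][C@H:1](c1cccnc1)[CH:6]=[CH2:2]`, in which C1-O3 forms and C2-N4 breaks?

As drawn, from left to right, this step is a [2,3]-Meisenheimer rearrangement of an allylic amine oxide.

Take the left side atom by atom. The molecule `C[N+:4](C)([O-:3])[CH2:2]/[CH:6]=[CH:1]/c1cccnc1` is an amine oxide: N4 carries a formal positive charge, and O3, bonded to it, carries a formal negative charge. Two methyl groups also stand on N4. C2 is a methylene carbon between N4 and C6. C1 and C6 are joined by a double bond, drawn trans, and C1 bears a pyridine ring through a ring carbon separated from the ring nitrogen by one further carbon. Counted along the bonds, O3, N4, C2, C6 and C1 make a chain of five atoms, and the new bond joins the two ends of that chain.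

The right side, `[CH2:2]=[CH:6][C@H:1]([O:3][N:4](C)C)c1cccnc1`, is an uncharged hydroxylamine ether in which O3 links N4 to C1. Both formal charges are gone. C1-C6 drops to a single bond, and C6-C2 rises to a double bond. C2 is now the methylene end of a terminal vinyl group. C1 now carries O3, a hydrogen, the pyridine ring and C6, which makes it a stereocentre, drawn as one enantiomer.

Both reaction energies are taken between the reactant and the product, each at its lowest located minimum, the reactant side's energy being taken off the product side's; in this class one molecule becomes another; a single level serves throughout, B3LYP-D3(BJ)/def2-SVP in the gas phase, for geometries and harmonic frequencies too.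

This step's reaction energy: -13.6 kcal/mol in electronic energy, -14.5 kcal/mol with zero-point energy; the correction is -0.9 kcal/mol.

Every vibration keeps some energy even at absolute zero, its zero-point energy, and the correction is the change of that energy; the number of molecules stays the same, so no free motion is traded for vibration: the correction comes from vibrations that have grown stiffer or softer.

Over all 17,607 computed steps in which one molecule becomes another, whatever their class, none larger than 26 non-hydrogen atoms, 0.0 kcal/mol is the median correction, and from -0.9 kcal/mol to +1.9 kcal/mol lie four in five; so the rule by the count of molecules reads, for a step of no known class: its electronic reaction energy unchanged, with 1.9 kcal/mol as the margin.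

Within the class, over 91 counted steps, the correction has its median at -0.6 kcal/mol; -1.0 kcal/mol to -0.1 kcal/mol holds four of five; this step lies inside that range.

The class's rule gives a further step's reaction energy with zero-point energy as its electronic reaction energy less 0.6 kcal/mol, and its margin is 0.5 kcal/mol (how far that range reaches from its median: at least four in five of the counted steps stay within that margin); a margin here is on the correction alone, not on the reaction energy's own accuracy; this class's margin exceeds half of its median correction (0.5 kcal/mol against 0.6 kcal/mol): four in five counted steps are corrected the same way, by anything from -1.0 kcal/mol to -0.1 kcal/mol, so the class's rule gives the sign rather than the amount.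

On this step the rule by the count of molecules adds nothing: -13.6 kcal/mol against -14.5 kcal/mol computed, 0.9 kcal/mol apart, inside the count's margin of 1.9 kcal/mol.

With the class known, -13.6 kcal/mol less 0.6 kcal/mol comes to -14.2 kcal/mol, which leaves 0.3 kcal/mol to the computed -14.5 kcal/mol, inside the class's margin of 0.5 kcal/mol; here the class's rule comes nearer.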